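What barrier does the step `C/[N+:2]([CH2-:8])=[CH:6]\[C:7](C)=O.C[C:9]#[C:1]CC#N>>C[N:2]1[CH2:8][C:9](C)=[C:1](CC#N)[C@@H:6]1[C:7](C)=O` have at each level of theory applied to its one saddle point, and what does each of those levels do to that barrier?

Two bonds have to be made, C6-C1 and C8-C9, and the drawing shows no bond broken outright. C1-C9 is drawn as a triple bond on the left and as a double bond on the right, and N2-C6 drops from a double bond to a single bond. The first molecule on the left offers a three-atom unit: C8 is a methylene end with a formal negative charge, N2 carries a methyl group and a formal positive charge, and C6 carries the acetyl group through C7. The alkyne has a methyl group on C9 and a cyanomethyl group on C1. Each end of the three-atom unit meets one end of the triple bond: C6 meets C1, and C8 meets C9. The product is thus a five-membered ring of N2, C8, C9, C1 and C6, with the acetyl group on C6. The step drawn here, read from left to right, is a 1,3-dipolar cycloaddition of an azomethine ylide to an alkyne.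

The saddle point, in which the acetyl carbonyl group is s-cis to the reacting N2-C6 double bond, and the minima on both sides were optimised at B3LYP-D3(BJ)/def2-SVP. Every other level is a single point on those geometries. Two questions are open. What does each of the other levels do to the barrier? And what are the barriers and reaction energies themselves, level by level? For the numbers, energies are given in electronic energy at B3LYP-D3(BJ)/def2-SVP in the gas phase and a barrier is counted from the separated molecules, unless something else is named.

Take first the single point that keeps the basis set of the geometry's own level. With B3LYP-D3(BJ)/def2-SVP as the reference, ωB97X-D/def2-SVP//B3LYP-D3(BJ)/def2-SVP gives a barrier, counted from the separated molecules, that is 2.0 kcal/mol higher, in electronic energy in the gas phase. The second single point uses a basis set of another family. With B3LYP-D3(BJ)/def2-SVP as the reference, M06-2X/6-31G(d)//B3LYP-D3(BJ)/def2-SVP moves the barrier, counted from the separated molecules, by no more than 0.9 kcal/mol, in electronic energy in the gas phase: the two values count as about the same. The third single point uses a triple-zeta basis set. With B3LYP-D3(BJ)/def2-SVP as the reference, ωB97M-V/def2-TZVP//B3LYP-D3(BJ)/def2-SVP gives a barrier, counted from the separated molecules, that is 3.2 kcal/mol higher, in electronic energy in the gas phase.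

How high, then, is the barrier at each of these levels? The calculation starts from a 2.0 kcal/mol barrier at B3LYP-D3(BJ)/def2-SVP in the gas phase, in electronic energy, above the separated molecules. The single point that keeps the basis set yields a 4.0 kcal/mol barrier at ωB97X-D/def2-SVP//B3LYP-D3(BJ)/def2-SVP in the gas phase, in electronic energy, above the separated molecules. Next stands a 2.9 kcal/mol barrier at M06-2X/6-31G(d)//B3LYP-D3(BJ)/def2-SVP in the gas phase, in electronic energy, above the separated molecules. The third single point gives a 5.2 kcal/mol barrier at ωB97M-V/def2-TZVP//B3LYP-D3(BJ)/def2-SVP in the gas phase, in electronic energy, above the separated molecules.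

Now the reaction energies, in the same order of levels. The calculation opens with a reaction energy of -72.4 kcal/mol at B3LYP-D3(BJ)/def2-SVP in the gas phase, in electronic energy, between the separate, relaxed molecules of the two sides. The first single point yields a reaction energy of -82.0 kcal/mol at ωB97X-D/def2-SVP//B3LYP-D3(BJ)/def2-SVP in the gas phase, in electronic energy, between the separate, relaxed molecules of the two sides. The second brings a reaction energy of -78.2 kcal/mol at M06-2X/6-31G(d)//B3LYP-D3(BJ)/def2-SVP in the gas phase, in electronic energy, between the separate, relaxed molecules of the two sides. The third closes the series with a reaction energy of -76.8 kcal/mol at ωB97M-V/def2-TZVP//B3LYP-D3(BJ)/def2-SVP in the gas phase, in electronic energy, between the separate, relaxed molecules of the two sides.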